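In the sulfide `CC[S:9]Cc1cccnc1`, S9 carries an ethyl group on one side and a methylene on the other, and that methylene leads to a pyridine ring. In the peracid `C[C:1](=[O:8])[O:3][OH:5]`, O5 carries H5 and is joined to O3, and O3 is bonded to C1, the carbon of an acetyl group whose carbonyl oxygen is O8. The step as drawn, labels included, is `CC[S:9]Cc1cccnc1.C[C:1](=[O:8])[O:3][OH:5]>>CC[S@:9](Cc1cccnc1)=[O:5].C[C:1]([OH:8])=[O:3]`. The step drawn here, read from left to right, is an oxidation of a sulfide or thiophene at sulfur by a peracid. The barrier is computed for the neutral sulfide and the neutral peracid in the gas phase, so it gives no rate, and this step alone does not show how a sulfide compares with its sulfoxide.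

From the drawing, S9-O5 and H5-O8 form, while O5-H5 and O5-O3 break. The forecaster reasoned that all of this would happen in one kinetic event with a single transition state, so the path should run in one stage. It argued that the ethyl group would make S9 a good nucleophile. It judged that the methylene would keep any damping effect of the ring small. The forecaster pictured the peracid as a fairly reactive oxygen donor and inferred a figure for the barrier from these points. It expected the stretching of O5-O3 to dominate the transition state and S9-O5 to stay long there, so O5-O3 should lead. The forecaster reasoned that an attack on a weak peroxide bond in a strongly exothermic reaction should put the transition state early.

The level is B3LYP-D3(BJ)/def2-SVP in the gas phase, the energies are given in electronic energy and a barrier is counted from the complex of the two partners, unless something else is named. Bond orders are Wiberg bond orders in the IAO basis. In the calculation, the atoms to watch are S9 and O5, and once 1% of the stretch of the path in which the bonds change lies behind, the electronic energy at B3LYP-D3(BJ)/def2-SVP in the gas phase has come to 6.8 kcal/mol above the complex of the two partners; S9-O5 measures 2.52 Å (bond order 0.10), H5-O8 measures 1.81 Å (0.08), O5-H5 measures 0.99 Å (0.76), O5-O3 measures 1.49 Å (0.88).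

Do the bonds change together or one after the other? Along the path O5-H5 lags behind O5-O3, and along the path H5-O8 lags behind S9-O5. Along the path H5-O8 and O5-H5 change together. For the pair O5-O3 and S9-O5, the blind forecast that O5-O3 would change before S9-O5 along the path stays open: the calculation does not settle it. The forecast that the path would run in one stage holds: the path has a single stage.

Where does the transition state lie? The transition state is reached at 35% of the stretch of the path in which the bonds change. The blind forecast that the transition state would be early holds: judged by how far the bond changes have come at the transition state, 25% on average (under 40% early, over 60% late), the transition state is early; the per cent of the stretch says where it lies on the way, which is another measure.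

How high does the path climb to that point? The calculation gives a barrier that comes to 20.6 kcal/mol in electronic energy above the complex of the two partners at ωB97M-V/def2-TZVP//B3LYP-D3(BJ)/def2-SVP in the gas phase. Beside it stands a barrier that comes to 12.2 kcal/mol in electronic energy above the complex of the two partners at B3LYP-D3(BJ)/def2-SVP in the gas phase. The blind forecast of 13.0 kcal/mol for the barrier in electronic energy above the complex of the two partners at B3LYP-D3(BJ)/def2-SVP in the gas phase proved 0.8 kcal/mol too high, which counts as a hit.

Turning to S9 and O5 once more, once 35% of the stretch of the path in which the bonds change lies behind, the electronic energy at B3LYP-D3(BJ)/def2-SVP in the gas phase has come to 12.2 kcal/mol above the complex of the two partners; S9-O5 measures 2.17 Å (bond order 0.43), H5-O8 measures 1.70 Å (0.13), O5-H5 measures 1.00 Å (0.73), O5-O3 measures 1.81 Å (0.52). At 35% of that stretch the path is not yet at its end: the energy there lies 56.2 kcal/mol above the minimum at the product end of the path. The whole path has a -44.0 kcal/mol reaction energy in electronic energy between the minima at the two ends of the path at B3LYP-D3(BJ)/def2-SVP in the gas phase. A basis as small as def2-SVP describes oxidised sulfur poorly. On the same geometries the more reliable ωB97M-V/def2-TZVP gives this step a reaction energy of -52.9 kcal/mol.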